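`Fc1ccc([C:6]#[N+:3][O-:1])cc1.C/[CH:4]=[CH:5]/Cl>>C[C@@H:4]1[C:6](c2ccc(F)cc2)=[N:3][O:1][C@H:5]1Cl`

`Fc1ccc([C:6]#[N+:3][O-:1])cc1.C/[CH:4]=[CH:5]/C>>C[C@@H:4]1[C:6](c2ccc(F)cc2)=[N:3][O:1][C@H:5]1C`

One class holds both reactions shown: taken from left to right as drawn, either one is a 1,3-dipolar cycloaddition of a nitrile oxide to an alkene.

One group separates the two reactions: the chloro member carries a chlorine atom on C5, and the methyl member carries a methyl group there. In each member the left-hand side holds two molecules. One is the nitrile oxide `[O-:1][N+:3]#[C:6]c1ccc(F)cc1`, whose C6 bears a fluorophenyl group and is joined through N3 to O1, with a positive formal charge on N3 and a negative one on O1. The other is an alkene with a double bond C4-C5 and a methyl group on C4: `C/[CH:4]=[CH:5]/Cl` in the chloro member, `C/[CH:4]=[CH:5]/C` in the methyl member. The right-hand side holds one molecule with a ring of five atoms, O1, N3, C6, C4 and C5, and no formal charges. Two bonds are new there, C6-C4 and O1-C5. C4-C5 drops to a single bond, and C6-N3, drawn triple on the left-hand side, is drawn double on the right-hand side. Every bonded pair of the left-hand side stays bonded on the right-hand side. C5 is an atom whose bonds change, so the varied group stands directly on such an atom: on an alkene carbon on the left-hand side, and on a ring carbon bonded to O1 on the right-hand side.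

Reactants and products keep the structures optimised at B3LYP-D3(BJ)/def2-SVP, where their harmonic frequencies are computed as well; only the kind of energy changes; level and medium stay B3LYP-D3(BJ)/def2-SVP and the gas phase; two reaction energies within 1.0 kcal/mol of each other are too close to call; otherwise the more negative one is named as the lower; a reaction energy is, for both members, the difference between the separate, relaxed molecules of the two sides, left-hand side subtracted from right-hand side; the conditions behind a free energy are an ideal gas at 1 atm for each molecule, and 298.15 K; two molecules end as one in both reactions: translation and rotation are given up for vibration, a loss of entropy that the free energy counts and the electronic energy does not. Taken in electronic energy, the reaction energy is -45.5 kcal/mol in the chloro member's case and -44.3 kcal/mol in the methyl member's, so that the chloro member lies 1.2 kcal/mol lower. The chloro member's reaction energy in free energy amounts to -27.8 kcal/mol, the methyl member's to -26.7 kcal/mol; the chloro member's reaction energy is the lower of the two, by 1.1 kcal/mol. On paper, the methyl member's reaction forwards and the chloro member's backwards add up to an exchange, whose energy is the methyl member's reaction energy less the chloro member's. The step from electronic energy to free energy changes the reaction energy of the chloro member by +17.7 kcal/mol and that of the methyl member by +17.6 kcal/mol: the difference goes from +1.2 kcal/mol to +1.1 kcal/mol, a change of 0.1 kcal/mol. In this class, where 865 pairs of 961 reactions are counted, a pair's difference changes by a median of 0.5 kcal/mol, against 17.2 kcal/mol for a reaction energy alone, both as sizes; in eight pairs out of ten the change is 1.0 kcal/mol or less; a lower member is named in electronic energy in 624 pairs; in free energy that member stays lower in 553, gives way in none, and the call is too close in 71; this pair is part of that count. Given a further pair from this class, take the difference as it stands in electronic energy and use that value in free energy: eight pairs out of ten stay within 1.0 kcal/mol; the ranking is kept in 553 of 624 ranked pairs; the 0.5 kcal/mol of a difference compares with 17.2 kcal/mol for a reaction energy on its own: at least double; the counts compare one setting with the other and give no verdict on the harmonic treatment. For this pair the rule is off by 0.1 kcal/mol, a miss within the 1.0 kcal/mol that covers eight pairs in ten; and the chloro member keeps the lower reaction energy from electronic energy to free energy.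

How often such an estimate holds was counted on some computed cases of the class; for further cases it may hold less often.

On the same geometries the more reliable ωB97M-V/def2-TZVP gives electronic reaction energies of -52.5 kcal/mol for the chloro member and -51.1 kcal/mol for the methyl member.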